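The bonds to be made and broken are read off `O[O:3][CH:4](O)[CH2:9][OH:8]>>O[O:3][CH2:9][CH:4](O)[OH:8]`: C4-O8 and C9-O3 form, C4-O3 and C9-O8 break. A class here gathers steps in which the same bonds change; in this step two carbon-oxygen bonds form and two carbon-oxygen bonds break; its fellow members are steps that start from one molecule, from two public data sets, recomputed here. The class takes in which changing bonds share an atom and leaves out all else in a structure; in size the members go up to 9 non-hydrogen atoms. The reactant is a chain of two carbons, C4 and C9, joined by a single bond. Besides C9, C4 is bonded to one hydrogen, to a hydroxyl group that carries no label, and to O3, the inner oxygen of a hydroperoxy group. O3 is bonded to C4 and to a further oxygen, which ends in a hydrogen. C9 is a methylene carbon, with two hydrogens and the hydroxyl oxygen O8. O8 carries one hydrogen. The molecule is neutral and open-chained. All four changing bonds run between the carbons C4 and C9 and the oxygens O3 and O8, and each of these four atoms belongs to two of the changing bonds. At the saddle point C4, O3, C9 and O8 make up a ring of four atoms. In the product O8 stands on C4 and O3 on C9: C4 now bears two hydroxyl groups and one hydrogen, and C9 is a methylene carbon bearing the hydroperoxy group. In this class one molecule passes through the saddle point; level, geometries and harmonic frequencies: B3LYP-D3(BJ)/def2-SVP; an ideal gas, 298.15 K, 1 atm; barriers count from the minimum at the reactant end of the path. To the electronic barrier are added the changes in zero-point energy and thermal enthalpy and the entropy term, which is minus the temperature times the change in entropy. In electronic energy the barrier is 72.0 kcal/mol, in free energy 69.2 kcal/mol: this step's correction comes to -2.8 kcal/mol. -3.5 kcal/mol is the median correction over 127 of the class's steps, and -4.9 kcal/mol to -2.6 kcal/mol holds four in five of them; the step told here lies inside that range. An estimate for a further step of the class: its electronic barrier with 3.5 kcal/mol taken off, give or take 1.4 kcal/mol; at least four counted steps in five bear that out. On this step the rule predicts 68.5 kcal/mol, the calculation finds 69.2 kcal/mol, 0.7 kcal/mol away, inside the margin.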